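Bonds to sort out in `CC(C)/[CH:3]=[CH:6]/[CH2:2][B:1]1OCCO1>>CC(C)[C@@H:3]([CH:6]=[CH2:2])[B:1]1OCCO1`: B1-C3 forms and B1-C2 breaks. As drawn, from left to right, this step is a 1,3-borotropic shift of an allylboron compound.

One molecule stands on each side, with the same atoms in both, so the two structures are isomers. The step takes in no partner and gives off no fragment. Start with the reactant and go along the chain. B1 belongs to a five-membered ring, a cyclic boronic ester of ethylene glycol: boron, two oxygens and the two methylene carbons of the bridge between those oxygens. This ring is drawn the same on both sides of the arrow, and its boron-oxygen bonds stay in place. B1 has three neighbours in the reactant: the two ring oxygens and C2. C2 is a methylene carbon, joined by a single bond to C6. C6 and C3 share the double bond, drawn trans, and each bears one hydrogen. C3 also carries the isopropyl group. So the allyl chain runs C2, C6, C3, with boron at one end and the isopropyl group at the other. The reactant has no stereocentre, and neither structure has a formal charge.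

Along the chain, C2-C6 rises to a double bond and C6-C3 drops to a single bond. New in the product are the B1-C3 bond and a terminal vinyl group ending in the methylene C2. C3 is now a stereocentre, drawn as one configuration, bearing boron, hydrogen, the isopropyl group and the vinyl group.

Counted from the reactant at its lowest located minimum: electronic energies, gas phase, geometries from B3LYP-D3(BJ)/def2-SVP throughout. Between B3LYP-D3(BJ)/def2-SVP and B3LYP-D3(BJ)/def2-TZVP this step's barrier moves by +2.6 kcal/mol: from 41.5 kcal/mol to 44.1 kcal/mol. The 87 steps of its class computed alike show +2.2 kcal/mol in the median for that change, eight of ten between +1.6 kcal/mol and +2.8 kcal/mol: this step lies inside that span. In eight of ten or more of these steps the class's median, added to the barrier at B3LYP-D3(BJ)/def2-SVP, gave the barrier at B3LYP-D3(BJ)/def2-TZVP to within 0.6 kcal/mol: on a next step of the class computed alike allow for that much. For this step too the sum came within the allowance: 43.7 kcal/mol, 0.4 kcal/mol from its barrier at B3LYP-D3(BJ)/def2-TZVP; taken as it is, the barrier at B3LYP-D3(BJ)/def2-SVP misses that at B3LYP-D3(BJ)/def2-TZVP by 2.6 kcal/mol; this step is one of the 87 steps counted.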